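How stretched are the reacting bonds at the transition state of this step, and how high does that transition state stand?

The step as drawn: `C1(=O)C=C(C(c2ccccc12)=O)N(COCc1nnn(-c2ccccc2)c1)[C:7]([O:1][C:8]([CH3:6])(C)C)=[O:3]>>[C:8](C)(C)=[CH2:6].c1cc(-n2cc(COCN(C3=CC(c4ccccc4C3=O)=O)[C:7](=[O:1])[OH:3])nn2)ccc1`.

In kind, the step is a loss of isobutene from a tert-butyl carbamate.

Reading the drawing: O3-H6 forms, while C8-O1 and C6-H6 break. C8 is the tertiary carbon of the tert-butyl group; it carries two methyl groups and C6, itself a methyl carbon holding H6. O1 links C8 to C7, and O3 is the carbonyl oxygen on C7. C7 also bears the nitrogen with the quinone ring and the ether chain out to the triazole. In the drawn product, C7-O3 falls to a single bond, O1-C7 turns into a double bond, and C8-C6 turns into a double bond. H6 goes to O3, the oxygen other than O1.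

Open questions: how far has C8-O1 opened at the saddle point? Where does H6 sit between C6 and O3?

In the reactant the calculation shows C8-O1 measuring 1.47 Å at the reactant end and C6-H6 measuring 1.09 Å at the start of the path. The saddle point shows lengths of 1.44 Å for O3-H6 and 2.27 Å for C8-O1 and 1.24 Å for C6-H6 in the transition structure.

How much bonding does each pair of atoms share there? A note for later: bond orders are of Wiberg's kind, by GFN2-xTB. Around H6, the transition state has a C6-H6 bond order of 0.56 at the saddle and an O3-H6 bond order of 0.25. Between the tert-butyl group and its oxygen I write down a C8-O1 bond order of 0.15. Around C7 the computed structure shows a C7-O3 bond order of 1.38 and an O1-C7 bond order of 1.47. C8 and C6 share a C8-C6 bond order of 1.36.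

On to energies, where the scale is gas-phase free energy (Grimme's treatment of low modes, 1 atm and 298 K), from the minimum on the reactant side.

Both geometries and energies are those of a neural network potential, OrbMol v2. The potential was fitted to ωB97M-V in def2-TZVPD. Electronic energies were corrected by a small network taught on similar steps at the potential's target DFT level.

How high is the transition state? The computation shows an activation barrier of 34.3 kcal/mol. For the products, I note an energy of reaction of 4.2 kcal/mol between the minima at either end, the products lying together as one complex. The barrier is that of one starting conformer. The correction enters the electronic energy only, and the thermal terms are the potential's own.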